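Groups at the reacting atoms in `O[CH:5]=[O:7].C/[CH:3]=[CH:4]\N>>C[CH:3]1[O:7][CH:5](O)[CH:4]1N`: C5 carries a hydroxyl group and a hydrogen beside its double bond to O7, C3 carries a methyl group and a hydrogen, and C4 carries an amino group and a hydrogen. A carbon-carbon bond forms, a carbon-oxygen bond forms, a carbon-carbon double bond becomes a single bond and a carbon-oxygen double bond becomes a single bond: this step and the other members of its class, steps that start from two molecules, taken from a public data set and computed anew, share this pattern of bonds. The class takes in which changing bonds share an atom and leaves out all else in a structure; in size the members go up to 10 non-hydrogen atoms.

Now the two molecules, for my own reference. `[O:7]=[CH:5]O` is formic acid, with O7 as its carbonyl oxygen and C5 as its only carbon. `C/[CH:3]=[CH:4]\N` is an enamine: the nitrogen is bonded straight to one end of the C4-C3 double bond. The pairing between them runs crosswise. C4, the alkene carbon with the amino group, meets the carbonyl carbon C5, and C3, the alkene carbon with the methyl group, meets the carbonyl oxygen O7. C4-C5 forms as the new carbon-carbon bond and C3-O7 forms as the new carbon-oxygen bond. C4-C3 drops to a single bond, and C5-O7 drops to a single bond. At the saddle point C3, C4, C5 and O7 form a ring of four atoms. New in `C[CH:3]1[O:7][CH:5](O)[CH:4]1N` is an oxetane ring with O7 as an ether oxygen between C3 and C5. Its three ring carbons bear the methyl group, the amino group and the hydroxyl group, on C3, C4 and C5 respectively.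

Measured from the separated molecules, the two barriers share one level, B3LYP-D3(BJ)/def2-SVP, which also gave geometries and harmonic frequencies; each gas counts as ideal, 1 atm, 298.15 K; in this class two molecules meet at the saddle point. The Gibbs free energy of activation is the electronic barrier plus the changes in zero-point energy and thermal enthalpy, plus the entropy term, which is minus the temperature times the change in entropy. This step's barrier is 56.7 kcal/mol in electronic energy and 70.3 kcal/mol in free energy: a correction of +13.6 kcal/mol. Taken alone the entropy term amounts to +13.7 kcal/mol; joining two freely moving molecules into one unit at the saddle point trades translation and rotation for vibration. The class is counted over 181 steps: their median correction is +13.7 kcal/mol, and four in five of them fall between +12.1 kcal/mol and +15.3 kcal/mol; the step told here lies inside that range. An estimate for a further step of the class: its electronic barrier and 13.7 kcal/mol on top, give or take 1.6 kcal/mol; at least four counted steps in five bear that out. Applied here the rule yields 70.4 kcal/mol, the calculation 70.3 kcal/mol; that leaves 0.1 kcal/mol, which is inside the margin.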